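The question: which bonds change in the step `c1csc([C:3]#[N+:4][O-:1])c1.CS[CH:2]=[CH2:9]>>CS[C@@H:2]1[O:1][N:4]=[C:3](c2cccs2)[CH2:9]1`, and how high is its barrier?

C3 carries a thiophene ring and is triple-bonded to N4, and N4 bears O1; N4 has the formal positive charge and O1 the formal negative one. In the other molecule, C2 bears the methylthio group and is double-bonded to C9, a methylene end.

The step drawn here, read from left to right, is a 1,3-dipolar cycloaddition of a nitrile oxide to an alkene.

Partner A is `[O-:1][N+:4]#[C:3]c1cccs1`, which bears O1, C3 and N4, and partner B is `[CH2:9]=[CH:2]SC`, which bears C2 and C9.

Two bonds form, C3-C9 and O1-C2, so a ring closes through C2, O1, N4, C3 and C9. C9-C2 drops to a single bond, and C3-N4 drops to a double bond. Three things remain open: how the two new bonds share the path, which partner gives electrons, and what the step costs.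

The optimised transition state has lengths of 2.18 Å for C3-C9 and 2.53 Å for O1-C2 at the transition state, and the finished ring has C3-C9 at 1.51 Å at the product end of the path and O1-C2 at 1.44 Å.

Charges are IAO charges and bond orders are Wiberg bond orders in the IAO basis, at B3LYP-D3(BJ)/def2-SVP.

How far has each new bond come? C3-C9 has covered 31% of the way to its product bond order at the transition state, and O1-C2 has covered 17% of the way to its product bond order. The bonds of the starting molecules stand at C3-N4 with a bond order of 2.03, C9-C2 with a bond order of 1.62 and O1-N4 with a bond order of 1.40. Where does this point lie between the two ends? The transition state is early, and the two forming bonds have made 24% of their change in bond order on average at the transition state. As for the course of the path, the path has a single stage, and along the path C3-C9 changes before O1-C2.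

Which partner gives electrons? In the calculation, partner B has given up 0.09 e of charge at the transition state, and partner A has taken up 0.09 e of charge at the transition state. On the frontier orbitals, the gap from the HOMO of partner A to the LUMO of partner B at B3LYP-D3(BJ)/def2-SVP, 6.4 eV, is larger than the gap from the HOMO of partner B to the LUMO of partner A at B3LYP-D3(BJ)/def2-SVP, 4.1 eV.

How high is the climb, and where does the step end?

The setting, unless another is named: electronic energy, ωB97M-V/def2-TZVP//B3LYP-D3(BJ)/def2-SVP, the gas phase, with a barrier measured from the separated molecules.

The calculation gives a 10.9 kcal/mol barrier at ωB97M-V/def2-TZVP//B3LYP-D3(BJ)/def2-SVP in the gas phase, in electronic energy, above the separated molecules. The step ends with a -52.6 kcal/mol reaction energy at ωB97M-V/def2-TZVP//B3LYP-D3(BJ)/def2-SVP in the gas phase, in electronic energy, between the separate, relaxed molecules of the two sides.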